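`c1cc(ccc1N1C(=O)N=[C:7]([N:2]2[CH2:1][CH2:4][NH:6][CH2:5][CH2:3]2)[CH2:9]1)OC`

Beside the moving ring stand the carbon C7 on N2 and the hydrogen H6 on N6. C7 belongs to a neighbouring ring, where its partners are N2, the methylene C9 and a ring nitrogen joined to it by a double bond. That ring also holds a carbonyl group, and its other nitrogen carries a benzene ring with a methoxy group at the para position. The whole molecule is `c1cc(ccc1N1C(=O)N=[C:7]([N:2]2[CH2:1][CH2:4][NH:6][CH2:5][CH2:3]2)[CH2:9]1)OC`. The moving part is the ring C3-C5-N6-C4-C1-N2, in which N2 and N6 face each other across the ring. C1 and C3 flank N2, while C4 and C5 flank N6, and all of these carbons are methylene groups.

What happens here is a piperazine ring moving out of its chair. The drawing gives the connections of this ring and leaves its shape open. Does H6 stand axial or equatorial at the start? Which forms lie at the ends of the step? How far does the ring pucker along the way, does N6 stay pyramidal, and does the link C7-N2 stay flat? What energy does the passage cost, and what does the return cost?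

The answers come from one computed path. Both energies and geometries rest on a neural network potential, OrbMol v2. The path begins at the nitrogen that carries the hydrogen. H6 on N6 is axial in the starting chair. The two minima are a chair and a twist-boat. Between them, the ring atoms carry the motion, and the neighbouring ring and its aryl group hang from N2 through C7. The total pucker of the ring reads 0.55 Å at the transition state, against 0.52 Å in the chair and 0.70 Å in the twist-boat.

The potential imitates ωB97M-V/def2-TZVPD. The geometry at the nitrogens comes next, first at N6 and then at N2. The sum of the three bond angles at N6 reads 331° at the transition state, against about 330° in the chair and about 330° in the twist-boat. At the transition state the twist about C7-N2 (zero when flat) comes to about 5°.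

The energies complete the account. Values are gas-phase electronic energy, measured from the starting form, except where stated. The path from the chair crosses a 6.5 kcal/mol barrier in electronic energy and a free energy barrier of 6.7 kcal/mol at 298 K (Grimme's treatment of low modes). The path started from a single initial conformer. The step ends 4.1 kcal/mol above its start in electronic energy. In free energy at 298 K, the end minus the start is 4.0 kcal/mol. The twist-boat then faces 2.4 kcal/mol in electronic energy for the reverse step. The step ends before the other chair, which was not computed.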